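`C=C[N:2]=[N+:8]=[N-:3].CC(=O)OCC[C:7]#[CH:6]>>C=C[n:2]1[n:8][n:3][c:7](CCOC(C)=O)[cH:6]1`

`C=C[N:2]=[N+:8]=[N-:3].c1coc(C[C:7]#[CH:6])n1>>C=C[n:2]1[n:8][n:3][c:7](Cc2ncco2)[cH:6]1`

Each of the two reactions drawn here, read from left to right, is a 1,3-dipolar cycloaddition of an azide to an alkyne.

Both the acetoxymethyl member and the oxazol-2-yl member start from the same azide, vinyl azide, in which a vinyl group stands on N2 and the chain of nitrogens runs N2, N8, N3. The other molecule in each reaction is a terminal alkyne: C6 carries a hydrogen, and C7 carries a methylene carbon. In both reactions two bonds form, N2-C6 and N3-C7, and none of the drawn bonds breaks. C6 stays bonded to C7, and the three nitrogens stay bonded in their chain, so a ring closes through N2, N8, N3, C7 and C6. The one group that is changed hangs on the methylene carbon attached to C7. In the acetoxymethyl member it is the acetoxymethyl group, a methylene carbon joined through oxygen to an acetyl group. In the oxazol-2-yl member it is the oxazol-2-yl group, a five-membered ring of three carbons, one nitrogen and one oxygen, attached through the carbon between its nitrogen and its oxygen. That methylene carbon lies between the changed group and the reacting atom C7, which places the group beyond the atoms next to the reacting ones. Each product is a five-membered triazole ring of three nitrogens and two carbons, carrying the vinyl group on one ring nitrogen and the methylene carbon with its group on one ring carbon.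

A barrier means, for both members, the height above the separated molecules; the level and the medium stay the same throughout: B3LYP-D3(BJ)/def2-SVP, in the gas phase; no structure is optimised anew for the other kind of energy: geometries and harmonic frequencies are those of B3LYP-D3(BJ)/def2-SVP; which barrier is the lower is said only for gaps over 1.0 kcal/mol; 298.15 K and 1 atm, ideal gas, are the conditions of the free energies; from two separated molecules a barrier in free energy also counts the free motion that is lost when the two move as one at the saddle point, which the electronic energy leaves out.

The barriers in electronic energy are 14.2 kcal/mol for the acetoxymethyl member and 13.8 kcal/mol for the oxazol-2-yl member: the two lie 0.4 kcal/mol apart, too close to call.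

In free energy one finds a barrier of 26.6 kcal/mol for the acetoxymethyl member and of 25.2 kcal/mol for the oxazol-2-yl member, a gap of 1.4 kcal/mol with the oxazol-2-yl member as the lower.

From electronic energy to free energy the acetoxymethyl member's barrier moves by +12.4 kcal/mol and the oxazol-2-yl member's by +11.4 kcal/mol; with its sign, as the oxazol-2-yl member's barrier less the acetoxymethyl member's, the gap reads -0.4 kcal/mol and then -1.4 kcal/mol: a move of 1.0 kcal/mol.

Across 420 counted pairs of 327 reactions in this class, a barrier's move has a median size of 12.5 kcal/mol, a gap's move one of 0.5 kcal/mol, and eight of ten gaps move by no more than 1.0 kcal/mol; among the 226 pairs with a called gap in electronic energy the order is the same in free energy for 165, the other way round for 3 and too close to call for 58; this pair is one of those counted.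

With a further pair of the class in view, the estimate of the gap in free energy is the gap in electronic energy, to within 1.0 kcal/mol in eight cases of ten; the barriers themselves move at least twice as far: 12.5 kcal/mol in the median against 0.5 kcal/mol; the 1.0 kcal/mol comes from the spread of the gaps' moves and holds nothing of the error of the harmonic treatment.

For this pair the gap's move is 1.0 kcal/mol: within the 1.0 kcal/mol of eight in ten; and an order that cannot be called in electronic energy is called in free energy: the lower barrier is the oxazol-2-yl member's.

How often such an estimate holds was counted on some computed cases of the class; for further cases it may hold less often.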